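Start with the ring of reacting atoms in `[CH:7]#[N+:9][NH-:1].FC(F)(F)/[N:6]=[CH:3]/c1ccccc1>>FC(F)(F)[N:6]1[CH:7]=[N:9][NH:1][C@@H:3]1c1ccccc1`: at the saddle point C7, N9, N1, C3 and N6 make a ring of five. Two molecules supply those atoms, and it helps to take them one at a time. The left partner, `[CH:7]#[N+:9][NH-:1]`, is a chain of three heavy atoms, with C7 at one end, N9 in the middle and N1 at the other end. C7 is tied to N9 by a triple bond as drawn, N9 has the formal plus charge, and N1 has the formal minus charge. The right partner, `FC(F)(F)/[N:6]=[CH:3]/c1ccccc1`, has its reacting pair in the double bond between N6 and C3.

As drawn, from left to right, this step is a 1,3-dipolar cycloaddition of a nitrile imine to an imine.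

Now the account of the step, bond by bond. Two bonds form. C7-N6 is a new bond, joining the carbon end of the chain to the imine nitrogen. N1-C3 is the other new bond, joining the nitrogen end of the chain to the imine carbon. N6-C3 drops to a single bond. C7-N9 is drawn triple on the left and double on the right. N9-N1 is drawn single on both sides. The formal charges on N9 and N1 are gone on the right, where the product `FC(F)(F)[N:6]1[CH:7]=[N:9][NH:1][C@@H:3]1c1ccccc1` is drawn neutral. No hydrogen moves: the one on N1 stays on N1, and the one on C7 stays on C7.

Next, note what sits on the reacting atoms. C7 and N1 each carry one hydrogen and nothing else beyond the chain, and N9 carries no group at all. Both of the larger groups belong to the imine partner, on neighbouring atoms. N6 carries the trifluoromethyl group, three fluorines on one carbon, attached directly to the nitrogen. C3 carries a phenyl group and a hydrogen. All of these stay where they are in the product, whose ring has five members, three nitrogens and two carbons. In that ring, C3 is a stereocentre, with N1, N6, the phenyl group and its hydrogen as neighbours, and the one double bond joins C7 and N9.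

Energies are electronic, at B3LYP-D3(BJ)/def2-SVP in the gas phase, counted from the complex of the two partners; how far a bond has come means the share made of its change in Wiberg bond order between the path's two ends. The barrier comes to 10.0 kcal/mol, the reaction energy to -45.6 kcal/mol. The saddle point has C7-N6 at 2.19 Å (bond order 0.27) and N1-C3 at 2.22 Å (bond order 0.29). At the saddle point the two forming bonds have come 27% of their way on the mean; its class, 39 steps computed alike, has a median of 21%, with eight of ten from 19% to 24%: this step lies over the upper end of that span. Halved at the median of their reaction energies, -52.4 kcal/mol, these steps show a median of 20% at the saddle points of the more downhill half and of 22% in the other half: 2 points apart, the more downhill half the less far along, but step by step the tie is weak (a correlation of +0.39 between reaction energy and progress; under +0.50): in this class the two halves do not part clearly; this step is of the less downhill half. Over 154 classes computed alike the classes' saddle points lie at a median of 26% in the most downhill third of the classes, by their median reaction energies (-108.0 kcal/mol to -35.0 kcal/mol), of 39% in the middle third and of 51% in the third at the uphill end (-10.0 kcal/mol to +38.3 kcal/mol); this step's class, at -52.4 kcal/mol, stands in the first third; for related steps textbooks know this direction, the more downhill the earlier the saddle point, as the Hammond postulate. On a next step of this step's class allow for 3 points to either side of the class's median: eight of ten or more of its steps lie within that.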